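Start with what the drawing puts on or next to the reacting atoms: `CCOC(=O)[N-:3]/[N+:9](C)=[N:4]/C.C[C:8]#[CH:1]>>CCOC(=O)[N:3]1[N:9](C)[N:4](C)[CH:1]=[C:8]1C`. The step drawn here, read from left to right, is a 1,3-dipolar cycloaddition of an azimine to an alkyne.

The azimine `CCOC(=O)[N-:3]/[N+:9](C)=[N:4]/C` is an open chain of three nitrogens, N3, N9 and N4, and each of them carries one substituent. N3 is the end with the formal negative charge, and it bears an ethoxycarbonyl group, so a carbonyl carbon sits right next to this reacting nitrogen. N9 is the middle nitrogen: it carries the formal positive charge and a methyl group. N4 is the other end of the chain, double-bonded to N9, and it bears a methyl group as well.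

The alkyne `[CH:1]#[C:8]C` is propyne. Its triple bond joins C1 and C8. C1 is the terminal carbon and bears one hydrogen; C8 is the inner carbon and bears a methyl group.

The two ends of the nitrogen chain pair with the two alkyne carbons, and the drawing says which with which: N4, the end with the methyl group, pairs with C1, the carbon with the hydrogen, and N3, the end with the ethoxycarbonyl group, pairs with C8, the carbon with the methyl group. Two bonds form: N4-C1 and N3-C8. At the saddle point the reacting atoms N3, N9, N4, C1 and C8 make a ring of five atoms. N4-N9 drops to a single bond, and C1-C8 drops to a double bond.

New in the product `CCOC(=O)[N:3]1[C:8](C)=[CH:1][N:4](C)[N:9]1C` is a five-membered ring, three nitrogens in a row closed by two carbons, and the formal charges on N3 and N9 are gone. Each nitrogen in it keeps its substituent, C1 its hydrogen and C8 its methyl group.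

B3LYP-D3(BJ)/def2-SVP, gas phase, for energies, geometries and harmonic frequencies alike; in this class two molecules meet at the saddle point, and both barriers count from the separated molecules. Added here is the change in zero-point energy, the energy that a molecule's vibrations keep even at absolute zero. In electronic energy 6.0 kcal/mol, with zero-point energy 7.2 kcal/mol: this reaction's correction comes to +1.2 kcal/mol. 338 reactions of the class are counted: their median correction is +1.0 kcal/mol, and four of five run from +0.7 kcal/mol to +1.3 kcal/mol. Adding 1.0 kcal/mol to the electronic barrier of each of these reactions gave the one with zero-point energy to within 0.3 kcal/mol in at least four cases in five: the margin to keep. This reaction's own sum, 7.0 kcal/mol, misses the computed 7.2 kcal/mol by 0.2 kcal/mol: inside the margin.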